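Let us put the step on the board and look at it together: `CCOC(C1[C@@H](c2cccc(c2)O)[N:7]([C@@H](SCC)NC=1C)CCC[CH2:1][Br:8])=O>>C1CC[CH2:1][N+:7]21[C@H](NC(C)=C([C@H]2c1cccc(O)c1)C(OCC)=O)SCC.[Br-:8]`. As drawn, the step is a cyclisation in which an amine displaces bromide from its own chain.

The forecaster thought of charge before anything else: a neutral reactant should give a cation and an anion here. The forecaster argued that a step creating charge should be costly in the gas phase. It reasoned that the separating charges would have only their mutual attraction and whatever internal contacts the molecule might offer. The forecaster judged that closing a five-membered ring should be favourable. It thought the chain would need to freeze only a few rotors. Against that, the forecaster argued that N7 would be a poor nucleophile for a tertiary amine. It thought the carbon with the thioether group and the carbon with the aryl ring would shield that nitrogen, and it expected the neighbouring carbons to draw its lone pair down somewhat. The forecaster judged the barrier by setting the ring closure against that nitrogen and the charge separation. It expected a late, strongly polarized transition state, with C1-Br8 stretched and bromide leaving. The forecaster reasoned that N7-C1 should be fairly short, since the transition state would be late and the tether would keep the nitrogen close.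

Back to the drawn structures for a moment. N7-C1 forms, C1-Br8 breaks, and the product carries a positive charge on N7 beside a bromide anion.

Now we turn to the calculation. The origin of both energies and geometries is OrbMol v2, a neural network potential. Values are gas-phase free energy (298 K, 1 atm, Grimme's treatment of low modes), measured from the path's first minimum.

How high does the step stand? For this ring closure we write down a barrier of 27.5 kcal/mol. The blind guess of 25.0 kcal/mol for the barrier lay 2.5 kcal/mol too low. Beside it on the board goes a reaction energy that comes to -0.2 kcal/mol between the minima at either end, where the products stay together as an ion pair. A single starting conformer underlies the barrier.

Let us take the geometry, and the bromide goes up on the board now. The computation returns C1-Br8 measuring 1.95 Å in the path's first minimum, and the computed saddle point has C1-Br8 of length 2.57 Å at the saddle. The forecast of 2.50 Å for C1-Br8 turned out 0.07 Å too short.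

We also want a measure of bonding at the saddle point. The bond orders are Wiberg's, by GFN2-xTB. There we write a C1-Br8 bond order of 0.50 at the transition state, beside an N7-C1 bond order of 0.36.

That leaves the new bond in the ring, and we take its two lengths in turn. The product carries N7-C1 measuring 1.54 Å at the path's end. The saddle point carries an N7-C1 length of 1.98 Å at the transition state. The guess of 2.05 Å for N7-C1 ended up 0.07 Å too long. The potential stands in for ωB97M-V in def2-TZVPD.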